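Start with what sits on the reacting carbons. The diene `CO[c:8]1[cH:6][cH:4][cH:5]o1` is a five-membered ring with one oxygen, and C8, next to that oxygen, carries a methoxy group, while C5 on the other side of the oxygen carries only hydrogen. The partner `C=CC(=O)[CH:7]=[CH2:1]` is a ketone with a vinyl group on each side; one of them reacts, with C7 attached to the carbonyl carbon and C1 as the free methylene end. C8-C1 forms and C5-C7 forms, so the ring oxygen becomes a bridge in `C=CC(=O)[C@@H]1C[C@@]2(OC)C=C[C@@H]1O2`. The reacting atoms form a ring of six atoms at the transition state, which is exo with the enone s-cis.

The forecaster reasoned that the methoxy group should enrich the diene and that the ketone should deplete the alkene of electrons. The two partners would then be well paired, and the climb should be eased. The forecaster thought that C5 and C1 would be the natural pair to join, so that the pairing asked for here should give back some of that benefit. For the reaction energy, it reasoned that trading two pi bonds for two sigma bonds should pay, but that the cost of giving up the ring's conjugation and building the bridged skeleton would limit the release.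

A word on conventions: unless something else is named, an energy here is an electronic energy at ωB97M-V/def2-TZVP on geometries from B3LYP-D3(BJ)/def2-SVP in the gas phase, and a barrier is counted from the separated molecules. For the climb to the saddle point the calculation finds a barrier of 15.6 kcal/mol in electronic energy above the separated molecules at ωB97M-V/def2-TZVP//B3LYP-D3(BJ)/def2-SVP in the gas phase. The blind forecast of 17.0 kcal/mol for the barrier in electronic energy above the separated molecules at ωB97M-V/def2-TZVP//B3LYP-D3(BJ)/def2-SVP in the gas phase came out 1.4 kcal/mol too high, which counts as a hit. On the energy of the adduct, the blind forecast of -13.0 kcal/mol for the reaction energy in electronic energy between the separate, relaxed molecules of the two sides at ωB97M-V/def2-TZVP//B3LYP-D3(BJ)/def2-SVP in the gas phase came out 5.0 kcal/mol too high.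

That is one way to quote this saddle point. Zero-point energy is the vibrational energy that a molecule keeps even in its lowest state. With it the same step has a barrier of 16.9 kcal/mol in electronic energy with zero-point energy above the separated molecules at ωB97M-V/def2-TZVP//B3LYP-D3(BJ)/def2-SVP in the gas phase. As for the enthalpy, going from electronic energy to enthalpy at B3LYP-D3(BJ)/def2-SVP in the gas phase moves the barrier, counted from the separated molecules, by 0.5 kcal/mol, which counts as about the same. The free energy is another matter, and the computed value is a barrier of 30.4 kcal/mol in free energy (low modes after Grimme, 1 atm) above the separated molecules at ωB97M-V/def2-TZVP//B3LYP-D3(BJ)/def2-SVP in the gas phase. Changing the standard state leaves a barrier of 28.5 kcal/mol in free energy (low modes after Grimme, 1 M) above the separated molecules at ωB97M-V/def2-TZVP//B3LYP-D3(BJ)/def2-SVP in the gas phase.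

The remaining question is where the count starts. The two molecules first form a complex, and from there the step shows a barrier of 20.7 kcal/mol in electronic energy above the complex of the two partners at ωB97M-V/def2-TZVP//B3LYP-D3(BJ)/def2-SVP in the gas phase.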